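`Clc1ccc(/[CH:4]=[S+:8]/[O-:9])cc1.CS[CH:1]=[CH2:6]>>CS[C@H:1]1[O:9][S:8][C@H:4](c2ccc(Cl)cc2)[CH2:6]1`

`Fc1c(F)c(F)c(/[CH:4]=[S+:8]/[O-:9])c(F)c1F.CS[CH:1]=[CH2:6]>>CS[C@H:1]1[O:9][S:8][C@H:4](c2c(F)c(F)c(F)c(F)c2F)[CH2:6]1`

As drawn, from left to right, either reaction is a 1,3-dipolar cycloaddition of a sulfine (a thiocarbonyl oxide) to an alkene.

The alkene is the same in the 4-chlorophenyl member and the pentafluorophenyl member: methyl vinyl sulfide, in which C1 carries the methylthio group and one hydrogen, and C6 is the terminal methylene carbon. The sulfine is built the same way in each: C4 carries one hydrogen and an aryl group and is double-bonded to S8, which bears the formal positive charge and is joined to O9, which bears the formal negative charge. C4, S8 and O9 are the three atoms of the dipole; C1 and C6 are the two atoms of the alkene. In the same step, C4-C6 forms and O9-C1 forms. C4-S8 drops to a single bond, and C6-C1 drops to a single bond. At the transition state of each member the reacting atoms form a ring of five atoms, in the exo arrangement. The one change lies in the aryl group on C4, which is an end of the new bond C4-C6. The 4-chlorophenyl member has a single chlorine on the ring carbon opposite the point of attachment; the pentafluorophenyl member has fluorine on all five remaining ring carbons. The product of each member is a neutral, saturated five-membered ring running C1, O9, S8, C4, C6, with S8 bonded to O9 and to C4. C1 carries the methylthio group, C4 carries the aryl group, and C6 is the ring methylene between them.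

Both levels use one set of geometries, optimised at B3LYP-D3(BJ)/def2-SVP; the numbers compared are electronic energies in the gas phase; a barrier means, for both members, the height above the separated molecules; no lower barrier is named where the two lie within 1.0 kcal/mol. The 4-chlorophenyl member's barrier stands at 11.4 kcal/mol and the pentafluorophenyl member's at 12.5 kcal/mol at M06-2X/def2-TZVP, a gap of 1.1 kcal/mol with the 4-chlorophenyl member as the lower. At ωB97M-V/def2-TZVP, the 4-chlorophenyl member has a barrier of 11.8 kcal/mol and the pentafluorophenyl member one of 12.9 kcal/mol; the gap is 1.1 kcal/mol, and the lower barrier is the 4-chlorophenyl member's. Going from M06-2X/def2-TZVP to ωB97M-V/def2-TZVP, the barrier of the 4-chlorophenyl member moves by +0.4 kcal/mol, that of the pentafluorophenyl member by +0.4 kcal/mol: taken as the pentafluorophenyl member's barrier less the 4-chlorophenyl member's, the gap is +1.1 kcal/mol before the change and after, the same to the tenth. For the 481 pairs counted in this class, which 378 reactions make up, by size, the median move is 0.3 kcal/mol for a barrier and 0.2 kcal/mol for a gap, and eight gaps of ten move by 0.4 kcal/mol or less; where the gap is called at M06-2X/def2-TZVP, in 337 pairs, the order holds at ωB97M-V/def2-TZVP in 320, turns in none and is too close to call in 17; this pair is among those counted. When a further pair of the class is taken up, the gap at M06-2X/def2-TZVP carries over to ωB97M-V/def2-TZVP as it is, within 0.4 kcal/mol in eight cases of ten; a single barrier moves further, though by less than twice as much: 0.3 kcal/mol in the median against 0.2 kcal/mol; how true either level is lies outside these numbers. The gap of this pair moves by 0.0 kcal/mol, which lies within the 0.4 kcal/mol that covers eight cases of ten; the 4-chlorophenyl member has the lower barrier at M06-2X/def2-TZVP and at ωB97M-V/def2-TZVP alike: the order holds.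

How often such an estimate holds was counted on some computed cases of the class; for further cases it may hold less often.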